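Let us start with what the forecaster could see: the two structures, the bonds that change, the level and the medium, but it could see no number of the calculation. Here is the step on the board: `C[C@H:7]([O:4][CH:9]=[CH2:3])[C:6]#[C:1]c1ccc(Br)cc1>>C[CH:7]=[C:6]=[C:1](c1ccc(Br)cc1)[CH2:3][CH:9]=[O:4]`.

As drawn, from left to right, this step is a propargyl Claisen-type [3,3]-sigmatropic rearrangement to an allene.

In the computed transition state, the group on the carbon losing its bond to oxygen is pseudo-equatorial: seen along the breaking bond, it lies farther than that carbon's hydrogen from the carbon beyond the oxygen; the pseudo-axial arrangement was not computed, so this barrier is that of the pseudo-equatorial arrangement alone and is not shown to be the reaction's lowest.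

We read the left-hand side atom by atom. C7 carries a methyl group and a hydrogen, and it is joined to O4 and to C6. O4 links C7 to C9, and C9 is doubly bonded to the methylene end C3. C6 is triply bonded to C1, and C1 carries the bromophenyl ring. Now we go to the right-hand side. C3-C1 forms and O4-C7 breaks. C9-O4 rises to a double bond, and C3-C9 drops to a single bond. C7-C6 gains double-bond character, while C6-C1 is drawn triple on the left and double on the right. At the transition state the reacting atoms form a ring of six atoms: C3, C9, O4, C7, C6 and C1.

What would somebody make of these drawings alone? The forecaster reasoned that the methyl group on C7 would make O4-C7 readier to lengthen. The forecaster expected positive character to develop on C7 as that bond stretched. The forecaster argued that the bromophenyl group on C1 would conjugate with the developing allene terminus, and it reasoned that this should stabilize the transition state. The forecaster inferred that both effects should bring the barrier somewhat below that of the unsubstituted shift. At the saddle point O4-C7 should be stretched beyond a normal single bond yet remain unsevered. C3-C1 should still be a long contact. The forecaster judged that the changes in bond order should be comparable on the two sides, and it concluded that the transition state should be central.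

Now we turn to the calculation. The saddle point it locates has a single imaginary frequency of 431i cm-1, and along the path the bonds change in one stage. Before any energy goes on the board we fix the convention: the level is ωB97M-V/def2-TZVP//B3LYP-D3(BJ)/def2-SVP in the gas phase and the energies are given in electronic energy, unless something else is named; a barrier is counted from the minimum at the reactant end of the path. Setting the right-hand structure against the left-hand one, the calculation arrives at a reaction energy in electronic energy between the minima at the two ends of the path at ωB97M-V/def2-TZVP//B3LYP-D3(BJ)/def2-SVP in the gas phase that comes to -19.1 kcal/mol. How high is the climb between the two ends?

On the geometries optimised at B3LYP-D3(BJ)/def2-SVP, the saddle point's and those of the minima on both sides, the barrier in electronic energy above the minimum at the reactant end of the path in the gas phase comes to 26.2 kcal/mol at B3LYP-D3(BJ)/def2-SVP, 24.0 kcal/mol at B3LYP-D3(BJ)/6-31G(d), 33.4 kcal/mol at M06-2X/def2-TZVP, 28.7 kcal/mol at PBE0-D3(BJ)/def2-SVP and 32.1 kcal/mol at ωB97M-V/def2-TZVP. The blind forecast of 29.0 kcal/mol for the barrier in electronic energy above the minimum at the reactant end of the path at ωB97M-V/def2-TZVP//B3LYP-D3(BJ)/def2-SVP in the gas phase came out 3.1 kcal/mol too low.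

Next comes the geometry of the ring, beginning with the bond that breaks. We begin from an O4-C7 distance of 1.43 Å at the reactant end of the path. The optimised ring shows an O4-C7 distance of 1.90 Å at the transition state. The forecast of 1.95 Å for O4-C7 came out 0.05 Å too long, which counts as a hit.

Across the ring stands the new bond. It ends with a C3-C1 distance of 1.52 Å at the product end of the path. Stretched across the ring we find a C3-C1 distance of 2.31 Å at the transition state. The forecast of 2.25 Å for C3-C1 came out 0.06 Å too short, which counts as a hit.

How far along is this saddle point? For that question, the charges are IAO charges and the bond orders are of Wiberg's kind, in the IAO basis, at B3LYP-D3(BJ)/def2-SVP. We write up C3-C1 with a bond order of 0.28 at the transition state and O4-C7 with a bond order of 0.43. Around the ring, the oxygen side carries C9-O4 with a bond order of 1.38 and C3-C9 with a bond order of 1.53. The other side carries C7-C6 with a bond order of 1.37 and C6-C1 with a bond order of 2.36. C3-C1 has made 28% of its change in bond order, and O4-C7 has made 54% of its change in bond order. These two changes lie farther apart than the forecaster expected when it judged that they should be comparable. At the transition state, C3-C1 is less advanced than O4-C7. The two forming and breaking bonds have made 41% of their change in bond order on average at the transition state. The pair of bonds stands at a synchronicity of 0.69 at the transition state. Of the stretching of the two forming and breaking bonds in the imaginary mode, C3-C1 makes up 52%. The blind forecast that the transition state would be central holds: this is a central transition state.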